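Student: If I quote a barrier for this ring closure, how far does the number depend on the level at which it is evaluated?

Tutor: Start with the structures as drawn. The reactant is `N/[N:3]=[C:7](N)/[CH:6]=[N:8]\O`. N3 carries an amino group and is doubly bonded to C7. C7 bears a second amino group and is joined to C6, which holds one hydrogen. C6 is doubly bonded to N8, and N8 carries a hydroxyl group. The chain N3, C7, C6, N8 is thus two double bonds linked by one single bond, with a nitrogen at each end.

The product is `N[n:3]1[n:8](O)[cH:6][c:7]1N`. Here the two end nitrogens are joined, so N8-N3 forms and a ring closes. No bond breaks in this step. At the saddle point the reacting atoms form a ring of four atoms: N3, C7, C6 and N8. The substituents, namely the two amino groups and the hydroxyl group, stay where they were.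

The saddle point and the minima on both sides were optimised at B3LYP-D3(BJ)/def2-SVP; each of the other levels is a single point on those structures. What does each of these levels do to the barrier of this step? And how high is the barrier at each of them?

A convention is needed before any energy: what follows is electronic energy at B3LYP-D3(BJ)/def2-SVP in the gas phase wherever nothing else is named, with each barrier counted from the minimum at the reactant end of the path.

Take the shifts one level at a time, beginning with the level that keeps the basis set of the optimisation. For this one, set against B3LYP-D3(BJ)/def2-SVP, B3LYP/def2-SVP//B3LYP-D3(BJ)/def2-SVP moves the barrier, counted from the minimum at the reactant end of the path, by 0.7 kcal/mol, which counts as about the same, both in electronic energy in the gas phase. Next comes a level with another basis set: set against B3LYP-D3(BJ)/def2-SVP, M06-2X/def2-TZVP//B3LYP-D3(BJ)/def2-SVP raises the barrier, counted from the minimum at the reactant end of the path, by 5.4 kcal/mol, both in electronic energy in the gas phase. For the remaining level, set against B3LYP-D3(BJ)/def2-SVP, ωB97M-V/def2-TZVP//B3LYP-D3(BJ)/def2-SVP raises the barrier, counted from the minimum at the reactant end of the path, by 3.3 kcal/mol, both in electronic energy in the gas phase.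

Now the barriers themselves, in the same order of levels. The closure of N8-N3 has a 57.3 kcal/mol barrier in electronic energy above the minimum at the reactant end of the path at B3LYP-D3(BJ)/def2-SVP in the gas phase. The single point that comes next yields a 58.0 kcal/mol barrier in electronic energy above the minimum at the reactant end of the path at B3LYP/def2-SVP//B3LYP-D3(BJ)/def2-SVP in the gas phase. After it stands a 62.6 kcal/mol barrier in electronic energy above the minimum at the reactant end of the path at M06-2X/def2-TZVP//B3LYP-D3(BJ)/def2-SVP in the gas phase. The list of barriers ends with a 60.6 kcal/mol barrier in electronic energy above the minimum at the reactant end of the path at ωB97M-V/def2-TZVP//B3LYP-D3(BJ)/def2-SVP in the gas phase.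

The energy between the two minima is a separate quantity. At the level of the optimisation the step has a reaction energy in electronic energy between the minima at the two ends of the path at B3LYP-D3(BJ)/def2-SVP in the gas phase that comes to 45.7 kcal/mol. The calculation then finds a reaction energy in electronic energy between the minima at the two ends of the path at B3LYP/def2-SVP//B3LYP-D3(BJ)/def2-SVP in the gas phase that comes to 45.9 kcal/mol. The third level has a reaction energy in electronic energy between the minima at the two ends of the path at M06-2X/def2-TZVP//B3LYP-D3(BJ)/def2-SVP in the gas phase that comes to 44.2 kcal/mol. The fourth level has a reaction energy in electronic energy between the minima at the two ends of the path at ωB97M-V/def2-TZVP//B3LYP-D3(BJ)/def2-SVP in the gas phase that comes to 42.8 kcal/mol.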